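Let us put the step up on the board and look at it for a while: `[CH:5]#[N+:8][NH-:3].C/[CH:4]=[CH:1]/C1CCC1>>C[C@@H:4]1[NH:3][N:8]=[CH:5][C@H:1]1C1CCC1`.

The forecaster thought of a reactive dipole meeting an unactivated alkene. The step drawn here, read from left to right, is a 1,3-dipolar cycloaddition of a nitrile imine to an alkene. Partner A is `[CH:5]#[N+:8][NH-:3]`, which bears N3, C5 and N8, and partner B is `C/[CH:4]=[CH:1]/C1CCC1`, which bears C1 and C4.

Let us read the drawing atom by atom. In partner A, the terminal carbon C5 is triply bonded to N8, which carries the formal positive charge. N8 is bonded in turn to N3, which carries a hydrogen and the formal negative charge. In partner B, C1 and C4 share the double bond. C1 carries the cyclobutyl ring, a ring of four carbons, and C4 carries the methyl group. Two bonds form, C5-C1 and N3-C4, and the atoms N3, N8, C5, C1 and C4 close a ring of five atoms. C1-C4 drops to a single bond. The product as drawn has a double bond between C5 and N8, and both alkyl groups now hang on the new ring.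

How high should the climb be, counted from the complex of the two partners? The forecaster reasoned that an unactivated alkene should cost more than an activated partner would. It argued that the two alkyl groups on the alkene should raise the barrier somewhat, and that the cyclobutyl ring should add a little at C1.

Where should the two new bonds stand at the top of that climb? The forecaster argued that C5 should be the more nucleophilic and more reactive end of the dipole. It mistakenly reasoned that C1 should be somewhat easier to approach than C4, the carbon with the methyl group, though C1 in fact carries the bulkier group, the cyclobutyl ring. The forecaster concluded that C5-C1 should be the more advanced bond, and that N3-C4 should stay somewhat longer.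

What about the look of the transition state as a whole? The forecaster reasoned that both forming bonds should remain well beyond their final lengths. It argued that a step making two sigma bonds should be exothermic, and that this should place the saddle point early on the path.

Now we turn to the calculation. Here the level is ωB97M-V/def2-TZVP//B3LYP-D3(BJ)/def2-SVP in the gas phase, energies are told in electronic energy and a barrier is measured from the complex of the two partners, save where something else is named. The path has a single stage, and the transition state carries a single imaginary frequency of 382i cm-1. For the whole step we have a reaction energy of -64.9 kcal/mol at ωB97M-V/def2-TZVP//B3LYP-D3(BJ)/def2-SVP in the gas phase, in electronic energy, between the minima at the two ends of the path. The climb to the transition state comes out as a barrier of 12.5 kcal/mol at ωB97M-V/def2-TZVP//B3LYP-D3(BJ)/def2-SVP in the gas phase, in electronic energy, above the complex of the two partners. The blind forecast of 14.0 kcal/mol for the barrier in electronic energy above the complex of the two partners at ωB97M-V/def2-TZVP//B3LYP-D3(BJ)/def2-SVP in the gas phase lies 1.5 kcal/mol over the calculated value and counts as a hit.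

Next, the geometry at the top. The optimised structure has C5-C1 measuring 2.30 Å at the transition state. The forecast of 2.20 Å for C5-C1 is 0.10 Å shorter than the calculated value and counts as a hit. For scale, we write beside it C5-C1 measuring 1.52 Å at the product end of the path. On the nitrogen side, the structure shows N3-C4 measuring 2.42 Å at the transition state. The forecast of 2.35 Å for N3-C4 is 0.07 Å shorter than the calculated value and counts as a hit. Its partner on the board is N3-C4 measuring 1.48 Å at the product end of the path.

Let us look at the frontier orbitals of the two molecules. Partner A has the HOMO of partner A at -6.5 eV at B3LYP-D3(BJ)/def2-SVP and the LUMO of partner A at -0.7 eV at B3LYP-D3(BJ)/def2-SVP. Partner B has the HOMO of partner B at -6.5 eV at B3LYP-D3(BJ)/def2-SVP and the LUMO of partner B at 0.5 eV at B3LYP-D3(BJ)/def2-SVP. The gap from the HOMO of partner B to the LUMO of partner A at B3LYP-D3(BJ)/def2-SVP, 5.9 eV, is smaller than the gap from the HOMO of partner A to the LUMO of partner B at B3LYP-D3(BJ)/def2-SVP, 7.0 eV.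

Does charge pass from one molecule to the other on the way up? The charges are IAO charges and the bond orders are of Wiberg's kind, in the IAO basis, at B3LYP-D3(BJ)/def2-SVP. We find a net charge of -0.01 e on partner A at the transition state and a net charge of 0.01 e on partner B at the transition state. Atom by atom, we set C5 with a charge of -0.20 e at the reactant end of the path beside C5 with a charge of -0.15 e at the transition state. At the nitrogen end, we set N3 with a charge of -0.41 e at the reactant end of the path beside N3 with a charge of -0.37 e at the transition state.

Now the bonds themselves. The bond order of C5-C1 at the transition state, 0.27, and that of N3-C4, 0.22, are about the same. Around the ring we find a bond order of 2.11 for C5-N8 at the transition state, a bond order of 1.63 for C1-C4 and a bond order of 1.47 for N8-N3. What does the motion across the top look like? C5-C1 makes up 65% of the stretching of the two forming bonds in the imaginary mode, and N3-C4 makes up 35% of the stretching of the two forming bonds in the imaginary mode.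

Where on the path does all this place the transition state? C5-C1 has made 27% of its change in bond order at the transition state, and N3-C4 has made 23% of its change in bond order. On average the two forming bonds stand at 25% of their change in bond order. The blind forecast that the transition state would be early holds: the saddle point is early.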